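This case opens at the reactant end of the path, where the atoms are bonded as the left-hand side of the scheme draws them: `c1ccc([C:2]#[N+:6][CH2-:4])cc1.CCOC(=O)[C:5]#[CH:7]>>CCOC(=O)[C:5]1=[CH:7][CH2:4][N:6]=[C:2]1c1ccccc1`. As drawn, from left to right, this step is a 1,3-dipolar cycloaddition of a nitrile ylide to an alkyne.

On the left stand two molecules. In the nitrile ylide, C2 carries the phenyl ring and is joined by a triple bond to N6, which bears a formal positive charge. N6 is in turn bonded to C4, a methylene end with a formal negative charge. In the alkyne, C5 carries the ethyl ester group and is joined by a triple bond to C7, the terminal carbon with its single hydrogen.

On the right stands one molecule. Its ring has five members, four carbons and one nitrogen. The labels run round that ring in the order C2, C5, C7, C4, N6, and N6 is bonded back to C2. Two bonds form between the partners: C2-C5 forms between the phenyl-bearing carbon and the ester-bearing carbon, and C4-C7 forms between the methylene end and the terminal alkyne carbon. C5-C7 and C2-N6 are each drawn triple on the left and double on the right. The phenyl ring stays on C2 and the ester group stays on C5. The formal charges on N6 and C4 are absent from the right-hand side.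

The drawings alone leave three matters open: where the transition state lies, how high it stands, and in what sequence the two new bonds change. Throughout what comes, unless the sentence names something else, read every energy as electronic energy at B3LYP-D3(BJ)/def2-SVP in the gas phase and every barrier as measured from the complex of the two partners. Likewise, bond orders are Wiberg bond orders in the IAO basis and charges are IAO charges.

Where on the path does the transition state lie? 24% of the stretch of the path in which the bonds change lies before the transition state. The atoms to watch here are C2 and C5 on one side and C4 and C7 on the other. The point at 25% of the stretch of the path in which the bonds change has an electronic energy at B3LYP-D3(BJ)/def2-SVP in the gas phase of 4.2 kcal/mol above the complex of the two partners, with 2.55 Å for C2-C5 (bond order 0.13), 2.41 Å for C4-C7 (0.24).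

How high is the barrier that the two partners have to cross? The calculation gives a barrier that comes to 4.2 kcal/mol in electronic energy above the complex of the two partners at B3LYP-D3(BJ)/def2-SVP in the gas phase. Beside it stands a barrier that comes to 6.5 kcal/mol in electronic energy above the complex of the two partners at ωB97M-V/def2-TZVP//B3LYP-D3(BJ)/def2-SVP in the gas phase.

Do C2-C5 and C4-C7 change together or one after the other? Along the path C4-C7 changes before C2-C5. C4-C7 reaches half of its change at 43% of the stretch of the path in which the bonds change, and C2-C5 reaches half of its change at 62% of that stretch.

The same two bonds, C2-C5 and C4-C7, are the ones to read again towards the close of the stretch. The point at 97% of the stretch of the path in which the bonds change has an electronic energy at B3LYP-D3(BJ)/def2-SVP in the gas phase of 68.6 kcal/mol below the complex of the two partners, with 1.66 Å for C2-C5 (bond order 0.94), 1.52 Å for C4-C7 (1.01). The point at 97% of that stretch is not the path's end: its energy stands 19.8 kcal/mol above the minimum at the product end of the path. The whole path carries a reaction energy of -88.4 kcal/mol in electronic energy between the minima at the two ends of the path at B3LYP-D3(BJ)/def2-SVP in the gas phase.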